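What could the forecaster see, and what not? It saw the two drawn structures, the list of changing bonds, the method and the medium. It saw no number. I start from the same place.

The reactant is `[H]/N=[CH:4]/[NH:6][CH:2](C)[CH:9]=C`. The product is `[H]/N=[CH:4]/[N@@H+:6]([CH:9]=C)[CH-:2]C`. I read the bonds. C9 is the inner carbon of the vinyl group, and it sits on C2. C2 also carries a methyl group and is joined to N6. N6 carries a hydrogen and the formimidoyl carbon C4. In the step, C2-C9 breaks. N6-C9 forms. The link between C2 and N6 stays. So the vinyl group moves over by one atom, and the three reacting atoms make a ring of three at the saddle point. In the product N6 carries a formal plus charge. C2 carries a formal minus charge. Plus and minus stand next to each other.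

Now the forecaster's line of thought. The forecaster pictured C9 bridging its two neighbours, bound in part to both. It reasoned that the lone pair on the nitrogen would be tied up in the amidine unit. It thought the carbon left behind would be a poor place for negative charge. The forecaster argued that separated charges would find no help from a surrounding medium. It therefore expected a steep climb in energy from reactant to product. From that it inferred that the saddle point should look like the product. The new bond to nitrogen should then be almost made, and the old carbon-carbon bond should be stretched well beyond its starting length. The barrier was expected to carry the cost of the three-atom bridge and of the charge separation.

I turn to the geometry. The calculation starts from a C2-C9 distance of 1.52 Å at the reactant end of the path. At the saddle point it gives lengths of 1.49 Å for N6-C9 and 1.89 Å for C2-C9 at the transition state. The new bond ends at an N6-C9 distance of 1.45 Å at the product end of the path.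

How far has each bond gone? A convention comes in here: the charges are IAO charges and the bond orders are of Wiberg's kind, in the IAO basis, at B3LYP-D3(BJ)/def2-SVP. The calculation gives a bond order of 0.84 for N6-C9 at the transition state and a bond order of 0.47 for C2-C9. In terms of progress, N6-C9 has made 87% of its change in bond order. On the other side, C2-C9 has made 54% of its change in bond order. As for the sequence, along the path N6-C9 changes before C2-C9. The path runs in one stage.

What moves at the top? The calculation finds a single imaginary frequency of 496i cm-1. Within that mode, of the stretching of the two forming and breaking bonds in the imaginary mode, C2-C9 makes up 96%.

Where does the charge go? On the carbon left behind the calculation gives a charge of 0.01 e on C2 at the reactant end of the path and a charge of -0.26 e on C2 at the transition state. On the nitrogen it gives a charge of -0.32 e on N6 at the reactant end of the path and a charge of -0.10 e on N6 at the transition state.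

Now I need energies, and a second convention: unless something else is named, an energy here is an electronic energy at ωB97M-V/def2-TZVP on geometries from B3LYP-D3(BJ)/def2-SVP in the gas phase, and a barrier is counted from the minimum at the reactant end of the path. The calculation gives a reaction energy of 79.8 kcal/mol in electronic energy between the minima at the two ends of the path at ωB97M-V/def2-TZVP//B3LYP-D3(BJ)/def2-SVP in the gas phase. For the climb, on this one geometry the barrier in electronic energy above the minimum at the reactant end of the path in the gas phase comes to 91.5 kcal/mol at B3LYP-D3(BJ)/def2-SVP, 89.2 kcal/mol at M06-2X/def2-TZVP and 90.8 kcal/mol at ωB97M-V/def2-TZVP.

I go through the items one by one. On the place of the saddle point: the blind forecast that the transition state would be late holds: the transition state is late. On the new bond: the blind forecast of 1.75 Å for N6-C9 at the transition state came out 0.26 Å too long. On the old bond: the forecast of 2.15 Å for C2-C9 came out 0.26 Å too long. On the height: the blind forecast of 62.0 kcal/mol for the barrier in electronic energy above the minimum at the reactant end of the path at ωB97M-V/def2-TZVP//B3LYP-D3(BJ)/def2-SVP in the gas phase came out 28.8 kcal/mol too low.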